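`c1cc[n:8]c(C2OCCO2)c1.C[C:3](=[O:5])[O:1][OH:7]`

I need N8-O7 and H7-O5 made, and O7-H7 and O7-O1 broken, and the whole change is drawn as `c1cc[n:8]c(C2OCCO2)c1.C[C:3](=[O:5])[O:1][OH:7]>>c1cc[n+:8]([O-:7])c(C2OCCO2)c1.C[C:3]([OH:5])=[O:1]`. The step drawn here, read from left to right, is an oxidation of a pyridine at nitrogen to its N-oxide by a peracid. Two bonds form and two break.

I read the pyridine. N8 is the ring nitrogen of a six-membered ring. The ring carbon next to N8 carries a five-membered ring with two oxygens. That ring bears no labels, and I set it aside.

Now the peracid. C3 holds a methyl group, O5 by a double bond and O1 by a single bond. O1 is bonded to O7, and O7 carries H7. On the right side O7 sits on N8, with a formal minus charge on O7 and a formal plus charge on N8. The former H7 sits on O5. C3 keeps its methyl group and both oxygens, O1 and O5. So O1-C3 rises to a double bond and C3-O5 drops to a single bond. O7 is the atom handed over to N8. H7 crosses to the other oxygen on C3.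

That is all the drawing tells me. Now I walk the path. What follows is electronic energy at B3LYP-D3(BJ)/def2-SVP in the gas phase wherever nothing else is named, with each barrier counted from the complex of the two partners. By bond order is meant the Wiberg bond order in the IAO basis, by charge the IAO charge.

My eye goes to O7 and its two neighbours, N8 and O1. In the calculation, at 24% of the stretch of the path in which the bonds change the electronic energy at B3LYP-D3(BJ)/def2-SVP in the gas phase is 22.2 kcal/mol above the complex of the two partners, with N8-O7 at 1.96 Å (bond order 0.31), H7-O5 at 1.73 Å (0.11), O7-H7 at 1.00 Å (0.73), O7-O1 at 1.74 Å (0.63).

Where does the transition state lie? The transition state lies at 42% of the stretch of the path in which the bonds change.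

How high does the climb go? The calculation gives a barrier in electronic energy above the complex of the two partners at B3LYP-D3(BJ)/def2-SVP in the gas phase that comes to 24.0 kcal/mol. Right beside it stands a barrier in electronic energy above the complex of the two partners at ωB97M-V/def2-TZVP//B3LYP-D3(BJ)/def2-SVP in the gas phase that comes to 30.8 kcal/mol.

How far have the four forming and breaking bonds come at the transition state? The four forming and breaking bonds have made 28% of their change in bond order at the transition state, on average: by that measure (under 40% early, over 60% late) it is early; where it lies on the way, in per cent of the stretch, is another measure.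

Do the bonds change together or one after the other? Along the path O7-H7 lags behind O7-O1, and along the path N8-O7 changes before H7-O5. Along the path the bonds change in one stage.

Now I look at H7 and its two oxygens, O7 and O5. On the computed path, at 51% of the stretch of the path in which the bonds change the electronic energy at B3LYP-D3(BJ)/def2-SVP in the gas phase is 23.3 kcal/mol above the complex of the two partners, with N8-O7 at 1.72 Å (bond order 0.62), H7-O5 at 1.65 Å (0.16), O7-H7 at 1.02 Å (0.69), O7-O1 at 2.00 Å (0.32). At 51% of that stretch the path is not yet at its end: the energy there lies 49.1 kcal/mol above the minimum at the product end of the path. The step carries a -25.8 kcal/mol reaction energy in electronic energy between the minima at the two ends of the path at B3LYP-D3(BJ)/def2-SVP in the gas phase.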